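From `[Cl:4][C:9][Cl:2].CC[C:8]#[C:7]C(=O)OC>>CC[C:8]1=[C:7](C(=O)OC)[C@:9]1([Cl:4])[Cl:2]` the bonds to be made can be read directly: C9-C8 and C9-C7. The step drawn here, read from left to right, is an addition of a singlet carbene to an alkyne (a cyclopropene forms). On the left stand two molecules. The carbene `[Cl:4][C:9][Cl:2]` is a single carbon, C9, whose sole neighbours are the chlorine atoms Cl4 and Cl2. The alkyne `CC[C:8]#[C:7]C(=O)OC` is a methyl ester whose triple bond joins C8 and C7. C8 bears an ethyl group, and C7 bears the carbonyl carbon of the ester group, whose single-bonded oxygen carries the methyl group. On the right stands one molecule, the cyclopropene `CC[C:8]1=[C:7](C(=O)OC)[C:9]1([Cl:4])[Cl:2]`. Its ring has three atoms: C7, C8 and C9. C9-C8 and C9-C7 are the new bonds, and C9 has four neighbours in the product: C8, C7, Cl4 and Cl2. The triple bond C8-C7 of the alkyne is a double bond in the product, the one double bond of the ring. No pair of atoms bonded on the left is unbonded on the right, and no atom leaves either molecule. By reaction energy is meant the difference between the separate, relaxed molecules of the two sides; electronic energies in the gas phase are used throughout; both levels are run on one set of geometries, from B3LYP-D3(BJ)/def2-SVP. The reaction energy of this step is -66.7 kcal/mol at B3LYP/def2-SVP, -73.0 kcal/mol at B3LYP-D3(BJ)/def2-SVP, a shift of -6.3 kcal/mol. Within the class, over 239 counted steps, the median shift is -4.7 kcal/mol, with eight of ten between -7.8 kcal/mol and -3.3 kcal/mol; this step, one of those counted, lies inside that span. As to a further step of the class, the reaction energy at B3LYP-D3(BJ)/def2-SVP is estimated as the one at B3LYP/def2-SVP less 4.7 kcal/mol, usually to within 3.1 kcal/mol (how far the span above reaches from its median); the margin tells how well the one level can stand in for the other in this class, not how accurate either is. This step by the rule: -66.7 kcal/mol less 4.7 kcal/mol comes to -71.4 kcal/mol, where B3LYP-D3(BJ)/def2-SVP gives -73.0 kcal/mol; the difference, 1.6 kcal/mol, is inside the margin.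

How often such an estimate holds was counted on some computed cases of the class; for further cases it may hold less often.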